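`C[C:7](C)=[CH:5][NH:8][C:6](C)(C)[CH3:3]`

Two bonds define this rearrangement: C3-C7 forms and C6-C3 breaks. In the labelled reaction `C[C:7](C)=[CH:5][NH:8][C:6](C)(C)[CH3:3]>>C[C:7](C)(/[CH:5]=[NH+:8]\[C-:6](C)C)[CH3:3]` the methyl carbon C3 leaves the quaternary carbon C6 of the tert-butyl group and arrives at C7, the alkene carbon that already bears two methyl groups. Between the two termini stand N8 and C5, so the methyl group passes from one end of a chain of four atoms, C6, N8, C5 and C7, to the other end.

The drawn structures fix the rest of the bookkeeping. In the reactant `C[C:7](C)=[CH:5][NH:8][C:6](C)(C)[CH3:3]` all atoms are neutral, N8 carries one hydrogen, and C7 is joined to C5 by a double bond. In the product `C[C-:6](C)/[NH+:8]=[CH:5]\[C:7](C)(C)[CH3:3]` C7 has become a quaternary carbon with three methyl groups, C7-C5 drops to a single bond, the double bond is drawn between C5 and N8, and formal charges appear: positive on N8, negative on C6, which keeps two methyl groups. The hydrogen on N8 stays where it was.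

What the drawings leave open is the course of the transfer. How high does the energy stand at the top of the path? Where along the path does the transition state lie? And what distances separate C3 from its old and its new partner at that place? These are matters for the calculation, and two conventions are needed to read it. For the energies, the level is B3LYP-D3(BJ)/def2-SVP in the gas phase and the energies are given in electronic energy, unless something else is named; a barrier is counted from the minimum at the reactant end of the path. For the bonding, the bond orders are of Wiberg's kind, in the IAO basis.

The place to begin is the reactant end of the stretch, with attention on the position of C3 relative to C6 and to C7. The computed path shows that at 4% of the stretch of the path in which the bonds change the electronic energy at B3LYP-D3(BJ)/def2-SVP in the gas phase is 44.1 kcal/mol above the minimum at the reactant end of the path, with C3-C7 at 2.65 Å (bond order 0.03), C6-C3 at 1.87 Å (0.90).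

The next thing to look at is the summit, again through the two distances from C3 and the two bond orders that go with them. As for its location, the transition state lies at 57% of the stretch of the path in which the bonds change. There the migrating methyl carbon is held between both termini: at 57% of the stretch of the path in which the bonds change the electronic energy at B3LYP-D3(BJ)/def2-SVP in the gas phase is 83.2 kcal/mol above the minimum at the reactant end of the path, with C3-C7 at 2.21 Å (bond order 0.45), C6-C3 at 2.38 Å (0.40). On the character of this saddle point the analysis is explicit: judged by how far the bond changes have come, the transition state is central.

A further question concerns the manner of the change, whether the path shows distinct phases. According to the bond orders followed from end to end, along the path the bonds change in one stage. For each of the two bonds the midpoint of its own change can be located. For the bond to the old partner, C6-C3 reaches half of its change at 49% of the stretch of the path in which the bonds change. For the bond to the new partner, C3-C7 reaches half of its change at 59% of that stretch.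

There remains the height of the summit as a single figure. The path's own level yields a barrier in electronic energy above the minimum at the reactant end of the path at B3LYP-D3(BJ)/def2-SVP in the gas phase that comes to 83.2 kcal/mol. A single-point evaluation on the same geometries gives a barrier in electronic energy above the minimum at the reactant end of the path at ωB97M-V/def2-TZVP//B3LYP-D3(BJ)/def2-SVP in the gas phase that comes to 91.4 kcal/mol.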